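How far along its path does the saddle point of this ring closure lie, and does that go with other steps of its kind?

Let us begin with what the drawing carries at the reacting atoms: `COC(OC)/[N:4]=[C:1](\C)[N:3]=[N+:5]=[N-:9]>>COC(OC)[n:4]1[c:1](C)[n:3][n:5][n:9]1`. On the left, C1 holds a methyl group, and its other two bonds go to nitrogens: a double bond to N4 and a single bond to N3. N4 holds a carbon that bears one hydrogen and two methoxy groups. N3 is the inner end of an azide group, the chain N3, N5, N9, with the formal positive charge on N5 and the formal negative charge on the terminal N9.

The step drawn here, read from left to right, is an azide-tetrazole ring closure.

Now follow the atoms. Reactant and product hold the same atoms, so this is one molecule rearranging, with no partner. The reactant is an open chain and contains no ring. The product is a tetrazole, a ring of five atoms: four nitrogens and one carbon. Walk round that ring: N4, C1, N3, N5, N9, and back to N4. Every link of this circuit but one is present on the left. The missing link is N4-N9, so N4-N9 forms, and it is the one new bond of the step. No bond breaks as drawn, and the formal charges of the azide group are gone from the drawing on the right.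

The links already present do change in character. C1-N3 gains double-bond character. N4-C1 drops to a single bond, if the ring is drawn with alternating bonds. N5-N9 belongs to the azide group on the left and to the ring on the right.

The groups come along unchanged. The methyl group stays on C1, and the carbon with its two methoxy groups stays on N4, which is now a ring atom. Neither of those two carbons enters the ring. N3, N5 and N9 carry no group on either side of the arrow.

Counted from the minimum at the reactant end of the path, the energies are electronic, at B3LYP-D3(BJ)/def2-SVP in the gas phase; how far a bond has come is measured by the share made of its change in Wiberg bond order from end to end of the path. 15.2 kcal/mol up to the saddle point, -12.4 kcal/mol from end to end of the path. At the saddle point N4-N9 measures 2.12 Å (bond order 0.36). The forming bond has come 27% of its way at the saddle point; the 382 steps of its class computed alike show a median of 36%, eight of ten between 23% and 39%: this step lies inside that span. These steps split at their median reaction energy, +0.9 kcal/mol: the half with the lower reaction energies has its saddle points at a median of 25%, the other half at 38%: in this class the bonds have come less far at the saddle points of the steps with the lower reaction energies; this step is of the half with the lower reaction energies. Beside two other classes computed alike, from the most downhill on, each with its median reaction energy and the median of how far the bonds have come at its saddle points: 166 steps of the kind a 1,3-dipolar cycloaddition of a nitrile ylide to an alkene: -61.9 kcal/mol, 23%; 54 steps of the kind a ring closure of an alpha-diazoimine to a 1,2,3-triazole: -22.4 kcal/mol, 20%; this step's own class, 382 steps: +0.9 kcal/mol, 36%. In this step's class the bonds have come within 13 points of the class's median in eight of ten or more of the steps: so much to allow for on a next step of the class; less far the lower that next step's reaction energy. At the more reliable ωB97M-V/def2-TZVP the median reaction energy for this step's class would be about -5 kcal/mol in place of +0.9 kcal/mol, so over half of the steps counted for it are downhill, not uphill. At ωB97M-V/def2-TZVP the median reaction energy for the 1,3-dipolar cycloaddition of a nitrile ylide to an alkene would be about -70 kcal/mol in place of -61.9 kcal/mol.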